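`CC(C)(C)Oc1cc[c:4](-[c:5]2[n:9][o:7][c:6](=O)[o:1]2)o1`

Study note, drawing only: C4 is a furan carbon beside the ring oxygen, and it carries a dioxazolone ring through C5, as drawn in `CC(C)(C)Oc1cc[c:4](-[c:5]2[n:9][o:7][c:6](=O)[o:1]2)o1>>CC(C)(C)Oc1cc[c:4]([N:9]=[C:5]=[O:1])o1.O=[C:6]=[O:7]`. As drawn, from left to right, this step is a loss of carbon dioxide from a dioxazolone to an isocyanate (the Lossen type).

The left side is one molecule, `CC(C)(C)Oc1cc[c:4](-[c:5]2[n:9][o:7][c:6](=O)[o:1]2)o1`. Its furan ring has two carbons flanking the ring oxygen: one is C4, the other bears a tert-butoxy group. The dioxazolone ring has five atoms. Walking round it: C5 is bonded to C4 and to the ring atoms N9 and O1; N9 is bonded to O7; O7 is bonded to C6; C6 is bonded to O1 and also bears a carbonyl oxygen outside the ring, which has no label. None of C4, C5, C6 or N9 carries a hydrogen.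

The right side is two molecules. One is the isocyanate `CC(C)(C)Oc1cc[c:4]([N:9]=[C:5]=[O:1])o1`, where C4 bears N9, N9 is bonded to C5, and C5 is bonded to O1 as a terminal oxygen. The other is carbon dioxide, `O=[C:6]=[O:7]`, with C6 between O7 and the unlabelled oxygen.

Now the bond ledger. C4-N9 is the one new bond in the drawing, joining the furan carbon directly to nitrogen. Gone are C4-C5, N9-O7 and C6-O1. C5-O1 rises to a double bond, and O7-C6 rises to a double bond. On the right, C5 has two neighbours, N9 and O1, and C6 has two, both oxygens.

A reaction energy is the difference between the separate, relaxed molecules of the two sides; electronic energies in the gas phase are used throughout; only the level of the energy changes: the geometries are those of B3LYP-D3(BJ)/def2-SVP. This step's reaction energy reads -40.4 kcal/mol at B3LYP-D3(BJ)/def2-SVP and -43.8 kcal/mol at B3LYP-D3(BJ)/def2-TZVP: a shift of -3.4 kcal/mol. Within the class, over 256 counted steps, the median shift is -3.9 kcal/mol, with eight of ten between -4.5 kcal/mol and -3.5 kcal/mol; this step is among those counted and lies over that span. For a further step in this class, the class's rule gives its reaction energy at B3LYP-D3(BJ)/def2-TZVP as the one at B3LYP-D3(BJ)/def2-SVP less 3.9 kcal/mol; the margin is 0.6 kcal/mol (how far the span above reaches from its median); that margin is on the change of level alone. Applied to this step, the rule turns -40.4 kcal/mol into -44.3 kcal/mol (less 3.9 kcal/mol), against -43.8 kcal/mol at B3LYP-D3(BJ)/def2-TZVP; 0.5 kcal/mol apart, inside the margin; since the margin is the span's longer side, a step beyond the end nearer the median can still lie inside it.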